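I start at the reactant end, with two separate molecules and every bond as drawn. One is `[CH:9]#[N+:7][CH2-:4]`. It has three heavy atoms in a row: C9, then N7, then C4. N7 carries the formal positive charge, C4 the formal negative one. The other is `COC(=O)[C:8]1=[CH:2]C(=O)C=CC1=O`, a six-membered ring with two ketone groups and two ring double bonds. One of those double bonds joins C8 and C2. C8 bears the methyl ester group. C2 bears a hydrogen.

Now the product, `COC(=O)[C@@:8]12C(=O)C=CC(=O)[C@@H:2]1[CH2:4][N:7]=[CH:9]2`. I read off what is new. C9-C8 forms. C4-C2 forms. C8-C2 drops to a single bond, and C9-N7 drops from a triple to a double bond. The new ring holds C8, C2, C4, N7 and C9, so it is five-membered, and it shares the edge between C8 and C2 with the old six-membered ring. C8 ends up with four carbon neighbours. The formal charges are gone.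

That leaves me with questions. Where on the path does the transition state lie? How high is it? Do the bonds change in one go or in separate stages? How do the two new bonds stand at the points I visit?

I fix my conventions before any number. On what I count, bond orders are Wiberg bond orders in the IAO basis. On energies, barriers are counted from the complex of the two partners; unless something else is named they are given in electronic energy, in the gas phase, at B3LYP-D3(BJ)/def2-SVP.

I take the position of the saddle point as my opening question. In the calculation, the transition state comes at 21% of the stretch of the path in which the bonds change. I note the verdict too: judged by how far the bond changes have come, the transition state is early. In it, a carbonyl group conjugated with the reacting C8-C2 double bond is turned s-cis to that bond.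

Then the height. The path's own top gives a barrier in electronic energy above the complex of the two partners at B3LYP-D3(BJ)/def2-SVP in the gas phase that comes to 1.7 kcal/mol. On the same geometry the second method yields a barrier in electronic energy above the complex of the two partners at ωB97M-V/def2-TZVP//B3LYP-D3(BJ)/def2-SVP in the gas phase that comes to 1.9 kcal/mol.

Next, the manner of the change. Along the path the bonds change in one stage.

I move on past the top. I want a point near the middle of the stretch, and I look at both carbon-carbon contacts there, their lengths and their bond orders, and at the energy. The computed path shows that at 52% of the stretch of the path in which the bonds change the electronic energy at B3LYP-D3(BJ)/def2-SVP in the gas phase is 7.1 kcal/mol below the complex of the two partners, with C9-C8 at 2.19 Å (bond order 0.44), C4-C2 at 2.05 Å (0.61).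

Where does each new bond reach the midpoint of its own change? For one contact, C9-C8 is half changed at 57% of the stretch of the path in which the bonds change. For the other, C4-C2 is half changed at 45% of that stretch.

What remains is the product end. There I look at the same two contacts again, now as edges of the five-membered ring, and at the energy beside them. Close to the end of the stretch, at 98% of the stretch of the path in which the bonds change the electronic energy at B3LYP-D3(BJ)/def2-SVP in the gas phase is 47.9 kcal/mol below the complex of the two partners, with C9-C8 at 1.64 Å (bond order 0.87), C4-C2 at 1.60 Å (0.93).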